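`O=[N+]([O-])c1ccc(-[n:6]2[n:7][n:3][c:8](C(F)(F)F)[n:5]2)cc1`

The reacting atoms of this step carry two groups: a para-nitrophenyl group sits on N6 and a trifluoromethyl group sits on C8. N5, N7 and N3 bear no substituent. The nitro group stands on the benzene ring opposite the carbon that is bonded to N6, and the three fluorines all stand on the one carbon attached to C8. The tetrazole ring has five members, four nitrogens and one carbon. Going round it, N6 is bonded to N7, N7 to N3, N3 to C8, C8 to N5, and N5 back to N6. N6 and C8 thus stand apart, with N5 the single atom between them on one side, and N7 and N3 the two atoms between them on the other. The reaction as drawn is `O=[N+]([O-])c1ccc(-[n:6]2[n:7][n:3][c:8](C(F)(F)F)[n:5]2)cc1>>O=[N+]([O-])c1ccc([N-:6][N+:5]#[C:8]C(F)(F)F)cc1.[N:7]#[N:3]`. The step drawn here, read from left to right, is a loss of dinitrogen from a 2,5-disubstituted tetrazole to a nitrile imine.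

One molecule goes in and two come out. C8-N3 and N6-N7 break, and these are the two ring bonds that tie the pair N7 and N3 to the remaining ring atoms. That pair leaves as dinitrogen, `[N:7]#[N:3]`, in which N7 and N3 are joined by a triple bond. The remaining atoms make up the nitrile imine `O=[N+]([O-])c1ccc([N-:6][N+:5]#[C:8]C(F)(F)F)cc1`, in which N5 stands between N6 and C8. There N6 bears the para-nitrophenyl group and a formal negative charge, N5 bears a formal positive charge, and C8 bears the trifluoromethyl group. C8-N5 is drawn as a triple bond in this product. N6 has two neighbours in the product, N5 and a carbon of the benzene ring, where it has three in the reactant. C8 has two neighbours in the product, N5 and the carbon of the trifluoromethyl group, where it has three in the reactant. Apart from the charges drawn on the nitro group, the reactant carries no formal charge. The nitro group and the benzene ring are drawn alike on both sides of the arrow, so the changes of bonding are confined to the atoms of the tetrazole ring.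

A bond's progress is the share made of its change in Wiberg bond order from end to end of the path; the energies, electronic, in the gas phase, at B3LYP-D3(BJ)/def2-SVP, count from the minimum at the reactant end of the path. This step's barrier is 38.1 kcal/mol and its reaction energy +17.5 kcal/mol. The saddle point in numbers: C8-N3 1.77 Å (bond order 0.52) and N6-N7 2.34 Å (bond order 0.23). There the two breaking bonds have come 72% of their way on the mean; in its class, 74 steps computed alike, the median is 68% and eight of ten lie between 67% and 71%: this step lies at the upper edge of that span, within a point of its end. Halved at the median of their reaction energies, +20.4 kcal/mol, these steps show a median of 68% at the saddle points of the less uphill half and of 69% in the other half: within a point of each other: in this class the two halves do not part; this step is of the less uphill half. Three classes, computed alike and ordered by their median reaction energies, each with that median and, behind it, the median of how far the bonds have come at its saddle points: 65 steps of the kind a loss of carbon dioxide from a dioxazolone to an isocyanate (the Lossen type): -46.0 kcal/mol, 45%; 66 steps of the kind a transfer of two hydrogens from formic acid to a carbonyl group, drawn as one step: -17.7 kcal/mol, 42%; this step's own class, 74 steps: +20.4 kcal/mol, 68%. Eight of ten or more of the steps of this step's class keep within 3 points of its median; allow for as much on a next step of the class.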